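The azide `COC(=O)[N:3]=[N+:1]=[N-:7]` and the alkyne `C[C:8]#[C:5]C1CCC1` can join in two ways, and the two paths differ in which alkyne carbon meets which end of the azide. N3 carries the ester group and N7 is the terminal nitrogen, with N1 between them; C8 carries the methyl group and C5 the cyclobutyl ring. On path 1, drawn as `COC(=O)[N:3]=[N+:1]=[N-:7].C[C:8]#[C:5]C1CCC1>>COC(=O)[n:3]1[n:1][n:7][c:5](C2CCC2)[c:8]1C`, N3-C8 and N7-C5 form. The new ring of `COC(=O)[n:3]1[n:1][n:7][c:5](C2CCC2)[c:8]1C` holds five atoms, and its methyl group stands on the carbon bonded to N3. On path 2, drawn as `COC(=O)[N:3]=[N+:1]=[N-:7].C[C:8]#[C:5]C1CCC1>>COC(=O)[n:3]1[n:1][n:7][c:8](C)[c:5]1C1CCC1`, N3-C5 and N7-C8 form. In `COC(=O)[n:3]1[n:1][n:7][c:8](C)[c:5]1C1CCC1` the new five-membered ring has the cyclobutyl ring on the carbon bonded to N3. The ester group stays on N3 in both products. The bonds made are different, yet the atoms of the new ring are the same on either path: N3, N1, N7, C5 and C8.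

Three questions stand open. Which new bond is the shorter at each transition state? How high is each barrier? Do the two barriers lie apart?

Take path 1. Its reacting atoms form a ring of five atoms at the transition state, and of the two new bonds, N7-C5 at the transition state of path 1, 2.13 Å, is shorter than N3-C8, 2.28 Å. Path 2 pairs the atoms the other way, and here N3-C5 at the transition state of path 2, 2.30 Å, is longer than N7-C8, 2.10 Å.

Now the height of each path, counted from the common starting point. For everything that comes, energies are given in electronic energy at ωB97M-V/def2-TZVP//B3LYP-D3(BJ)/def2-SVP in the gas phase and a barrier is counted from the separated molecules, unless something else is named. In the calculation, the barrier in electronic energy above the separated molecules at ωB97M-V/def2-TZVP//B3LYP-D3(BJ)/def2-SVP in the gas phase on path 1, 20.7 kcal/mol, and that on path 2, 19.9 kcal/mol, are about the same. Stated as a gap, the barrier in electronic energy above the separated molecules at ωB97M-V/def2-TZVP//B3LYP-D3(BJ)/def2-SVP in the gas phase of path 2 and that of path 1 lie 0.8 kcal/mol apart, which counts as about the same. As for a verdict between the two, path 2 and path 1 lie too close to name a winner.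

What then sets the two transition states apart? By bond order is meant the Wiberg bond order in the IAO basis, by charge the IAO charge, at B3LYP-D3(BJ)/def2-SVP. On the question of position along each path, the transition state is early in both paths. For the two ends of the azide, the two paths are about the same in the charge on N3 and the charge on N7, all at the transition state. The alkyne side can be read carbon by carbon. Path 1 has a charge of 0.02 e on C8 at the transition state of path 1 and a charge of -0.07 e on C5. Path 2, where the two carbons have exchanged their nitrogen partners, has a charge of 0.01 e on C5 at the transition state of path 2 and a charge of -0.05 e on C8.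

The paths end at the two ring products drawn at the outset, and for this pair the calculation has it that the reaction energy in electronic energy between the separate, relaxed molecules of the two sides at ωB97M-V/def2-TZVP//B3LYP-D3(BJ)/def2-SVP in the gas phase on path 2, -65.2 kcal/mol, is higher than that on path 1, -66.9 kcal/mol. Beside the barriers discussed so far stands a second pair, where the barrier in electronic energy above the separated molecules at B3LYP-D3(BJ)/def2-SVP in the gas phase on path 1, 14.1 kcal/mol, is higher than that on path 2, 12.8 kcal/mol.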